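`C=[C:6]([C:9](C)=O)/[C:1](O)=[CH:2]\O`

In both members of this pair an acetyl group sits on C6 through its carbonyl carbon C9. C6 also carries a terminal methylene group and is bonded to C1, which bears a hydroxy group and is doubly bonded to C2. The hydroxy member is `C=[C:6]([C:9](C)=O)/[C:1](O)=[CH:2]\O` and the amino member is `C=[C:6]([C:9](C)=O)/[C:1](O)=[CH:2]\N`. The one position that varies is the group on C2, a hydroxy group in one case and an amino group in the other. C2 is itself a reacting atom: the C9-C2 bond forms and the C9-C6 bond breaks, with C9, C6, C1 and C2 making up a ring of four atoms at the saddle point. In the drawn product, `C=[C:6]=[C:1](O)[CH:2](O)[C:9](C)=O` for the hydroxy member, C1-C2 drops to a single bond and C1-C6 rises to a double bond, which leaves an allene unit and the acetyl group on C2.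

From the structures one would expect the group on C2 to matter chiefly in the reactant. The forecaster reasoned, mistakenly, that its lone pair feeds through the double bond and C6 into the acetyl carbonyl group; the lone pair can reach C1 and the terminal methylene carbon, but not that carbonyl, which is cross-conjugated. It reasoned that nitrogen is the stronger donor, so the amino reactant should be stabilised to a greater degree. The forecaster argued that the transition state would dismantle this supposed array, because the acetyl group is leaving C6 and C2 is becoming tetrahedral. The forecaster judged that any help from the donor at C2 in the transition state would not make up for what the amino reactant gives up.

For the energies, barriers are counted from the reactant as the data set optimised it on its own; unless something else is named they are given in electronic energy, in the gas phase, at B3LYP-D3/TZVP. The energies are the RGD1 data set's own, at B3LYP-D3/TZVP; the set assigned each saddle point to its reaction with a trained classifier and reports no path followed from any of them at a DFT level; bond orders and charges are ours, at B3LYP-D3(BJ)/def2-SVP on the data set's geometries. On the two barriers: the blind forecast that the hydroxy member would have the lower barrier holds: the barrier in electronic energy at B3LYP-D3/TZVP in the gas phase (above the reactant as the data set optimised it on its own) for the amino member, 67.4 kcal/mol, is higher than that for the hydroxy member, 65.6 kcal/mol. The calculation gives the difference directly: the barrier in electronic energy at B3LYP-D3/TZVP in the gas phase (above the reactant as the data set optimised it on its own) of the hydroxy member lies 1.8 kcal/mol below that of the amino member. On the size of that gap: the blind forecast of 3.0 kcal/mol for the gap by which the hydroxy member would lie below the other, both barriers taken in electronic energy at B3LYP-D3/TZVP in the gas phase (above the reactant as the data set optimised it on its own), came out 1.2 kcal/mol too large, which counts as a hit.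

The two saddle points can then be set side by side; bond orders are Wiberg bond orders in the IAO basis, at B3LYP-D3(BJ)/def2-SVP on the data set's geometries. The varied group stands on C2. The bond to ask about next is the new one at that atom, C9-C2. The two members are about the same in the mean share of their change in bond order that the two forming and breaking bonds have made and the share of its change in bond order that C9-C2 has made, all at the transition state. Within each member, at the transition state of the hydroxy member, C9-C2 is further along than C9-C6, and at the transition state of the amino member, C9-C2 is further along than C9-C6. For the bond at the other end of the shift, the calculation finds that the share of its change in bond order that C9-C6 has made at the transition state of the hydroxy member, 33%, is smaller than that at the transition state of the amino member, 39%. On how evenly the bonds change, the synchronicity at the transition state of the amino member, 0.73, is larger than that at the transition state of the hydroxy member, 0.63. As to position, the transition state is central in both members. For the energy of the step as a whole, the calculation finds that the reaction energy in electronic energy at B3LYP-D3/TZVP in the gas phase (between the molecules of the two sides, each as the data set optimised it on its own) for the hydroxy member, 16.6 kcal/mol, is higher than that for the amino member, 15.3 kcal/mol.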